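How high is the barrier of this step, and which of its numbers should I quote?

Start with what is drawn: `CN(C)[C@H]1[C@H](C#N)[C@H:7]2[N:2]=[N:5][C@:3]1(C)[N:1]=[N:6]2>>CN(C)[C@H]1[C@H](C#N)[CH:7]=[N:2][N:5]=[C:3]1C.[N:6]#[N:1]`. C3 carries the methyl group, and its ring neighbour carries the dimethylamino group. C7 carries a hydrogen, and its ring neighbour carries the cyano group. Two nitrogen-nitrogen double bonds bridge C3 and C7, one made of N1 and N6, the other of N2 and N5. The bonds that break are C3-N1 and N6-C7, and N1 and N6 leave as dinitrogen. In the remaining ring, C3-N5 and C7-N2 each rise to a double bond, while N2-N5 drops to a single bond.

As drawn, from left to right, this step is a retro-Diels-Alder loss of dinitrogen from the bicyclic adduct of an azine and an alkene.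

The forecaster reasoned that the strong triple bond of dinitrogen would make the reaction energy strongly negative. It expected the loss of the cage and the new conjugated ring to add to that. The forecaster pictured the two carbon-nitrogen bonds lengthening in one nearly symmetric transition state. It thought the barrier should be modest.

Now to the numbers, one kind of energy at a time.

The setting, unless another is named: electronic energy, ωB97M-V/def2-TZVP//B3LYP-D3(BJ)/def2-SVP, the gas phase, with a barrier measured from the reactant at its lowest located minimum.

The calculation finds an 11.2 kcal/mol barrier above the reactant at its lowest located minimum, in electronic energy at ωB97M-V/def2-TZVP//B3LYP-D3(BJ)/def2-SVP in the gas phase.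

The blind forecast of 16.0 kcal/mol for the barrier in electronic energy above the reactant at its lowest located minimum at ωB97M-V/def2-TZVP//B3LYP-D3(BJ)/def2-SVP in the gas phase was 4.8 kcal/mol too high.

Next along the list comes a 9.3 kcal/mol barrier above the reactant at its lowest located minimum, in electronic energy with zero-point energy at ωB97M-V/def2-TZVP//B3LYP-D3(BJ)/def2-SVP in the gas phase.

Then we reach a 9.6 kcal/mol barrier above the reactant at its lowest located minimum, in enthalpy at ωB97M-V/def2-TZVP//B3LYP-D3(BJ)/def2-SVP in the gas phase.

The free energy of activation is the free-energy difference between the saddle point and the starting minimum, the quantity that enters the rate of the step.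

Its plain form is a 9.0 kcal/mol barrier above the reactant at its lowest located minimum, in free energy (harmonic, 1 atm) at ωB97M-V/def2-TZVP//B3LYP-D3(BJ)/def2-SVP in the gas phase.

Treating the low modes separately gives a 9.0 kcal/mol barrier above the reactant at its lowest located minimum, in free energy (low modes after Grimme, 1 atm) at ωB97M-V/def2-TZVP//B3LYP-D3(BJ)/def2-SVP in the gas phase.

With the other standard state, the harmonic treatment shows a 9.0 kcal/mol barrier above the reactant at its lowest located minimum, in free energy (harmonic, 1 M) at ωB97M-V/def2-TZVP//B3LYP-D3(BJ)/def2-SVP in the gas phase.

The low-mode treatment in that state shows a 9.0 kcal/mol barrier above the reactant at its lowest located minimum, in free energy (low modes after Grimme, 1 M) at ωB97M-V/def2-TZVP//B3LYP-D3(BJ)/def2-SVP in the gas phase.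

You should also ask where the count begins. The minimum at the reactant end of the path is a starting point of its own, and this saddle point stands at an 11.2 kcal/mol barrier above the minimum at the reactant end of the path, in electronic energy at ωB97M-V/def2-TZVP//B3LYP-D3(BJ)/def2-SVP in the gas phase.

Finally, consider where the step leads.

The path ends with a reaction energy of -37.6 kcal/mol between the minima at the two ends of the path, in electronic energy at ωB97M-V/def2-TZVP//B3LYP-D3(BJ)/def2-SVP in the gas phase.

The geometry level has a reaction energy of -35.1 kcal/mol between the minima at the two ends of the path, in electronic energy at B3LYP-D3(BJ)/def2-SVP in the gas phase.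

The separated products show a reaction energy of -35.7 kcal/mol between the separate, relaxed molecules of the two sides, in electronic energy at ωB97M-V/def2-TZVP//B3LYP-D3(BJ)/def2-SVP in the gas phase.

The blind forecast of -50.0 kcal/mol for the reaction energy in electronic energy between the separate, relaxed molecules of the two sides at ωB97M-V/def2-TZVP//B3LYP-D3(BJ)/def2-SVP in the gas phase was 14.3 kcal/mol too low.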